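`C[Si](C)(C)O[C:6]1=[CH:3][CH2:1][O:7][C:2](=O)[CH2:9]1`

A trimethylsilyloxy group stands on C6, and C6 carries the ring's double bond to C3. C2 carries the carbonyl oxygen and is bonded to O7 and to the methylene C9, which links it to C6. C1 is a second methylene, bonded to O7 and C3. The ring drawn here has six atoms.

The reaction as drawn is `C[Si](C)(C)O[C:6]1=[CH:3][CH2:1][O:7][C:2](=O)[CH2:9]1>>C[Si](C)(C)O[C:6]([CH:3]=[CH2:1])=[CH2:9].O=[C:2]=[O:7]`.

Two bonds must break: C9-C2 and C1-O7. C9-C6 and C3-C1 rise to double bonds, C6-C3 drops to a single bond, and O7-C2 rises to a double bond in the carbon dioxide that leaves. The step drawn here, read from left to right, is a retro-hetero-Diels-Alder loss of carbon dioxide from a 3,6-dihydro-2-pyranone to a diene.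

What has to be known before anything else? How high is the saddle point above the reactant, and what sign does the reaction energy carry? And how much of each number belongs to the level that produced it? The saddle point and the minima on both sides were optimised at B3LYP-D3(BJ)/def2-SVP, and every further level here is a single point on those geometries.

An energy now needs its convention. What follows is electronic energy at B3LYP-D3(BJ)/def2-SVP in the gas phase wherever nothing else is named, with each barrier counted from the reactant at its lowest located minimum. How high, then, is the saddle point? The calculation finds a barrier of 28.0 kcal/mol in electronic energy above the reactant at its lowest located minimum at B3LYP-D3(BJ)/def2-SVP in the gas phase. And the balance of the two sides? Here the step carries a 0.9 kcal/mol reaction energy in electronic energy between the separate, relaxed molecules of the two sides at B3LYP-D3(BJ)/def2-SVP in the gas phase.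

Can these two numbers be trusted past their own basis set? A single point that changes the basis set alone comes next. There the step faces a barrier of 26.1 kcal/mol in electronic energy above the reactant at its lowest located minimum at B3LYP-D3(BJ)/def2-TZVP//B3LYP-D3(BJ)/def2-SVP in the gas phase. In electronic energy in the gas phase, the change from B3LYP-D3(BJ)/def2-SVP to B3LYP-D3(BJ)/def2-TZVP//B3LYP-D3(BJ)/def2-SVP lowers the barrier, counted from the reactant at its lowest located minimum, by 1.9 kcal/mol. Does the sign of the reaction energy stay put? The two sides now stand at a -5.4 kcal/mol reaction energy in electronic energy between the separate, relaxed molecules of the two sides at B3LYP-D3(BJ)/def2-TZVP//B3LYP-D3(BJ)/def2-SVP in the gas phase.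

What happens with a different functional? Two basis sets are on hand for it, so each has to be asked in turn. The first of the pair brings a barrier of 36.6 kcal/mol in electronic energy above the reactant at its lowest located minimum at M06-2X/6-31G(d)//B3LYP-D3(BJ)/def2-SVP in the gas phase. In electronic energy in the gas phase, the change from B3LYP-D3(BJ)/def2-SVP to M06-2X/6-31G(d)//B3LYP-D3(BJ)/def2-SVP raises the barrier, counted from the reactant at its lowest located minimum, by 8.7 kcal/mol. On the balance of the two sides, the step carries a 6.1 kcal/mol reaction energy in electronic energy between the separate, relaxed molecules of the two sides at M06-2X/6-31G(d)//B3LYP-D3(BJ)/def2-SVP in the gas phase. The second of the pair brings a barrier of 35.5 kcal/mol in electronic energy above the reactant at its lowest located minimum at M06-2X/def2-TZVP//B3LYP-D3(BJ)/def2-SVP in the gas phase. In electronic energy in the gas phase, the change from B3LYP-D3(BJ)/def2-SVP to M06-2X/def2-TZVP//B3LYP-D3(BJ)/def2-SVP raises the barrier, counted from the reactant at its lowest located minimum, by 7.5 kcal/mol. Its balance of the two sides is a -0.2 kcal/mol reaction energy in electronic energy between the separate, relaxed molecules of the two sides at M06-2X/def2-TZVP//B3LYP-D3(BJ)/def2-SVP in the gas phase.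

One further functional remains, again with two basis sets. What does its first level say of the saddle point? The step faces a barrier of 30.5 kcal/mol in electronic energy above the reactant at its lowest located minimum at ωB97X-D/6-311+G(d,p)//B3LYP-D3(BJ)/def2-SVP in the gas phase. In electronic energy in the gas phase, the change from B3LYP-D3(BJ)/def2-SVP to ωB97X-D/6-311+G(d,p)//B3LYP-D3(BJ)/def2-SVP raises the barrier, counted from the reactant at its lowest located minimum, by 2.6 kcal/mol. The two sides stand at a -1.2 kcal/mol reaction energy in electronic energy between the separate, relaxed molecules of the two sides at ωB97X-D/6-311+G(d,p)//B3LYP-D3(BJ)/def2-SVP in the gas phase. And its second level? Here the calculation has a barrier of 32.6 kcal/mol in electronic energy above the reactant at its lowest located minimum at ωB97X-D/def2-TZVP//B3LYP-D3(BJ)/def2-SVP in the gas phase. In electronic energy in the gas phase, the change from B3LYP-D3(BJ)/def2-SVP to ωB97X-D/def2-TZVP//B3LYP-D3(BJ)/def2-SVP raises the barrier, counted from the reactant at its lowest located minimum, by 4.6 kcal/mol. What remains to ask is the balance of the two sides, and that is a -1.4 kcal/mol reaction energy in electronic energy between the separate, relaxed molecules of the two sides at ωB97X-D/def2-TZVP//B3LYP-D3(BJ)/def2-SVP in the gas phase.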